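How far have the two new bonds come by the time this step reaches its saddle point? I start from the drawing: `c1csc([C:7]#[N+:1][O-:4])c1.C/[CH:8]=[CH:3]/C(F)(F)F>>C[C@@H:8]1[O:4][N:1]=[C:7](c2cccs2)[C@H:3]1C(F)(F)F`. The step drawn here, read from left to right, is a 1,3-dipolar cycloaddition of a nitrile oxide to an alkene. Partner A is `[O-:4][N+:1]#[C:7]c1cccs1`, which bears N1, O4 and C7, and partner B is `C/[CH:8]=[CH:3]/C(F)(F)F`, which bears C3 and C8.

I read the atoms one by one. In partner A, C7 carries the thiophene ring and a triple bond to N1, and N1 carries O4. Formal charges sit on N1 and O4. In partner B, a double bond joins C3 and C8. The trifluoromethyl group stands on C3, the methyl group on C8.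

Now the product. C7 is bonded to C3, and O4 is bonded to C8, so a ring closes. It is a ring of five atoms. Two bonds form: C7-C3 and O4-C8. C7-N1 goes from triple to double as drawn. C3-C8 drops to a single bond. The thiophene ring stays on C7, and C3 and C8 keep their groups.

That leaves me three questions. Do the two new bonds advance evenly? Where between reactant and product does the saddle point lie? What does it cost to bend each partner into shape? I take them in turn.

Geometry comes next. The optimised saddle point has 2.25 Å for C7-C3 and 2.20 Å for O4-C8 at the transition state. I hold those against the finished ring, with C7-C3 measuring 1.52 Å at the product end of the path and O4-C8 measuring 1.45 Å. The structure is a saddle point, with a single imaginary frequency of 386i cm-1.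

Lengths alone leave me short of a measure of progress. I need a gauge. By bond order is meant the Wiberg bond order in the IAO basis, by charge the IAO charge, at B3LYP-D3(BJ)/def2-SVP. The bond order of C7-C3 at the transition state, 0.28, and that of O4-C8, 0.25, are about the same. C7-C3 has made 29% of its change in bond order at the transition state, and O4-C8 has made 27% of its change in bond order. At the transition state, C7-C3 and O4-C8 are about equally far along. Among the bonds already present, I note a bond order of 2.03 for C7-N1 at the transition state, a bond order of 1.57 for C3-C8 and a bond order of 1.40 for O4-N1. On the position along the path, the transition state is early. The path runs in one stage.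

Now I ask how high the saddle point stands. The level is ωB97M-V/def2-TZVP//B3LYP-D3(BJ)/def2-SVP in the gas phase, the energies are given in electronic energy and a barrier is counted from the separated molecules, unless something else is named. The climb comes out as a 12.4 kcal/mol barrier above the separated molecules, in electronic energy at ωB97M-V/def2-TZVP//B3LYP-D3(BJ)/def2-SVP in the gas phase.

Next, the cost of bending. The electronic distortion energy of partner B at B3LYP-D3(BJ)/def2-SVP in the gas phase, 7.1 kcal/mol, is smaller than that of partner A, 19.3 kcal/mol. The 19.3 kcal/mol of electronic energy to distort partner A, the 7.1 kcal/mol of electronic energy to distort partner B and the electronic interaction energy of -18.5 kcal/mol between them add up to the barrier of 7.9 kcal/mol in electronic energy above the separated molecules at B3LYP-D3(BJ)/def2-SVP in the gas phase.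

I also ask which pairing of frontier orbitals lies closer. The gap from the HOMO of partner A to the LUMO of partner B at B3LYP-D3(BJ)/def2-SVP, 5.8 eV, is smaller than the gap from the HOMO of partner B to the LUMO of partner A at B3LYP-D3(BJ)/def2-SVP, 6.1 eV.

Last, where does the step end? The step ends with a reaction energy that comes to -50.6 kcal/mol between the separate, relaxed molecules of the two sides, in electronic energy at ωB97M-V/def2-TZVP//B3LYP-D3(BJ)/def2-SVP in the gas phase.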